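A forecaster working blind had the drawn reaction, the bonds that change, the level and the medium, and it saw no number from any calculation. The reaction as drawn is `C=[CH2:8].[H]/N=[C:7](/C)[N:2](C)N>>C[NH:2]N.[H]/N=[C:7](/C)[CH:8]=C`. Partner A is `C=[CH2:8]`, which bears H8 and C8, and partner B is `[H]/N=[C:7](/C)[N:2](C)N`, which bears N2 and C7. N2 carries a methyl group and an amino group, and C7 carries a methyl group and an imine nitrogen. Two bonds form, C7-C8 and N2-H8, and two break, C8-H8 and N2-C7. H8 therefore moves from C8 to N2, and C8 replaces N2 on C7. The reacting atoms C7, N2, H8 and C8 make a ring of four atoms at the transition state.

The forecaster reasoned that a four-centre exchange was intrinsically costly. It reasoned that the migrating hydrogen had to pass through a geometry where it was poorly bonded to both partners, and it thought that the orbital overlaps there would be far from ideal. The groups were expected to do little to help. The forecaster argued that the pi system at C7 would be partly destroyed as the new carbon bond formed. It judged the N2-C7 bond to be strong, with partial double character. It thought that the vinylic C8-H8 bond was among the stiffer of its kind and that breaking it would cost a great deal. The forecaster judged the overall exchange of bonds to be roughly thermoneutral, and it concluded that the transition state should be central. It guessed one figure for the barrier. It expected C7-C8 to stay long at the transition state and N2-C7 to be stretched beyond its normal length.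

In the calculation, the path runs in one stage, and the saddle point has a single imaginary frequency of 1015i cm-1. The next question is which atoms move in that mode. C8-H8 makes up 76% of the stretching of the four forming and breaking bonds in the imaginary mode, and N2-H8 makes up 21% of the stretching of the four forming and breaking bonds in the imaginary mode. What follows is electronic energy at ωB97M-V/def2-TZVP on geometries from B3LYP-D3(BJ)/def2-SVP in the gas phase wherever nothing else is named, with each barrier counted from the separated molecules. Charges are IAO charges and bond orders are Wiberg bond orders in the IAO basis, at B3LYP-D3(BJ)/def2-SVP. The frontier orbitals of the two separated partners come first. The gap from the HOMO of partner A to the LUMO of partner B at B3LYP-D3(BJ)/def2-SVP, 8.3 eV, is larger than the gap from the HOMO of partner B to the LUMO of partner A at B3LYP-D3(BJ)/def2-SVP, 6.2 eV. Charge transfer between the partners is the next item. Partner A has taken up 0.14 e of charge at the transition state, and partner B has given up 0.14 e of charge at the transition state. The overall balance of the step is a 2.7 kcal/mol reaction energy in electronic energy between the separate, relaxed molecules of the two sides at ωB97M-V/def2-TZVP//B3LYP-D3(BJ)/def2-SVP in the gas phase.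

The cost of reaching the saddle point divides into distortion and interaction. The electronic distortion energy of partner A at B3LYP-D3(BJ)/def2-SVP in the gas phase, 61.6 kcal/mol, is larger than that of partner B, 26.0 kcal/mol. Against these stands an electronic interaction energy of -12.4 kcal/mol between the two distorted partners at the transition state at B3LYP-D3(BJ)/def2-SVP in the gas phase. The 61.6 kcal/mol of electronic energy to distort partner A, the 26.0 kcal/mol of electronic energy to distort partner B and the electronic interaction energy of -12.4 kcal/mol between them add up to the barrier of 75.2 kcal/mol in electronic energy above the separated molecules at B3LYP-D3(BJ)/def2-SVP in the gas phase. The calculation puts the climb at a barrier of 78.6 kcal/mol in electronic energy above the separated molecules at ωB97M-V/def2-TZVP//B3LYP-D3(BJ)/def2-SVP in the gas phase. The blind forecast of 60.0 kcal/mol for the barrier in electronic energy above the separated molecules at ωB97M-V/def2-TZVP//B3LYP-D3(BJ)/def2-SVP in the gas phase lies 18.6 kcal/mol under the calculated value.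

The geometry of the ring comes next, beginning with the new carbon bond. The product side shows a C7-C8 distance of 1.48 Å at the product end of the path, and the saddle point shows a C7-C8 distance of 2.16 Å at the transition state. The forecast of 2.10 Å for C7-C8 is 0.06 Å shorter than the calculated value and counts as a hit. The reactant side has an N2-C7 distance of 1.40 Å at the reactant end of the path, and the saddle point has an N2-C7 distance of 1.62 Å at the transition state. The forecast of 1.90 Å for N2-C7 is 0.28 Å longer than the calculated value. The hydrogen in transit is described by two more bonds. The reactant has a C8-H8 distance of 1.09 Å at the reactant end of the path, and the saddle point has a C8-H8 distance of 1.69 Å at the transition state. The saddle point also has an N2-H8 distance of 1.12 Å, and the optimised product has an N2-H8 distance of 1.02 Å at the product end of the path. Along the path C8-H8 and N2-H8 change together.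

Bond orders take the same four bonds one step further. The bond order of C7-C8 at the transition state, 0.35, is smaller than that of N2-H8, 0.62, and the bond order of C8-H8 at the transition state, 0.21, is smaller than that of N2-C7, 0.73. Each bond can then be placed on its own scale of change. C8-H8 stands at 78% of its change in bond order at the transition state, and N2-H8 stands at 68% of its change in bond order. For the two bonds at C7, C7-C8 stands at 32% of its change in bond order, and N2-C7 stands at 35% of its change in bond order. The four forming and breaking bonds have made 53% of their change in bond order on average, with a synchronicity of 0.75 at the transition state. The blind forecast that the transition state would be central holds: the transition state is central.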